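Which groups sit on and next to the reacting atoms of `CC/[N:5]=[C:3](\c1cccnc1)[N:1](C)[C:6](C)=O>>CC[N:5](/[C:3](c1cccnc1)=[N:1]/C)[C:6](C)=O`? In the reactant, N1 bears a methyl group and an acetyl group, whose carbonyl carbon is C6. N5 bears an ethyl group and is double-bonded to C3. C3 carries a pyridine ring, joined through a ring carbon that has one further ring carbon between it and the ring nitrogen. As drawn, from left to right, this step is a 1,3-shift of an acyl group between the two nitrogens of an amidine.

How are the reacting atoms linked at the start? N1 and N5 are both joined to C3, so the chain N1, C3, N5 holds both ends of the shift. C6 is bonded to N1 and has no bond to N5. Both species are neutral as drawn, and neither bears a formal charge. Neither nitrogen carries a hydrogen, and no hydrogen changes its place in this step.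

Which bonds change? One bond forms and one breaks, while two change their order. C6-N5 forms. C6-N1 breaks. N1-C3 rises to a double bond. C3-N5 drops to a single bond.

What does the acetyl group keep? C6 retains its methyl group and its carbonyl oxygen, and the pyridine ring stays on C3 with none of its bonds on the list of changes.

What is new in the product `CC[N:5]([C:6](C)=O)/[C:3](=[N:1]/C)c1cccnc1`? N5 now bears the acetyl group beside its ethyl group, and N1 bears its methyl group alone beside the new double bond to C3.

On geometries from B3LYP-D3(BJ)/def2-SVP throughout: electronic energies in the gas phase, with barriers from the reactant at its lowest located minimum. From B3LYP/def2-SVP to B3LYP-D3(BJ)/def2-SVP this step's barrier goes from 29.4 kcal/mol to 30.2 kcal/mol: by +0.8 kcal/mol. Among the 51 steps of its class computed alike the median move is 0.0 kcal/mol; between -0.8 kcal/mol and +0.8 kcal/mol lie eight of ten: this step lies at the upper edge of that span. The class's median move, 0.0 kcal/mol, is small: what counts on a next step of this class computed alike is the allowance: the barrier at B3LYP/def2-SVP with the median added came within 0.8 kcal/mol of the barrier at B3LYP-D3(BJ)/def2-SVP in eight of ten or more of these steps. For this step too the sum came within the allowance: 29.4 kcal/mol, 0.8 kcal/mol from its barrier at B3LYP-D3(BJ)/def2-SVP; taken as it is, the barrier at B3LYP/def2-SVP misses that at B3LYP-D3(BJ)/def2-SVP by 0.8 kcal/mol; this step is itself among the 51 steps counted.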